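Which atoms of these two molecules end up joined, and what does the calculation make of that step?

Look at what sits on the reacting atoms as the step is drawn: `C[CH:5]=[N+:1]=[N-:8].CN(c1ccccc1)[C:6]#[N:7]>>CN(c1ccccc1)[C:6]1=[N:7][N:8]=[N:1][C@H:5]1C`. As drawn, from left to right, this step is a 1,3-dipolar cycloaddition of a diazo compound to a nitrile. On the left stands the diazo compound. Its carbon C5 carries one methyl group and one hydrogen and is joined to N1, and N8 stands at the end of the chain. N1 bears a formal positive charge and N8 a formal negative charge. The partner is the nitrile, whose carbon C6 is bound to N7 by a triple bond and also to a nitrogen that bears a methyl group and a phenyl ring. On the right stands a single molecule built on a ring of five atoms, three nitrogens and two carbons: C5, C6, N7, N8 and N1. Two bonds are new on this side. C5-C6 forms between the two carbons, and N8-N7 forms between two nitrogens. No bond breaks as drawn. C5-N1 drops to a single bond, and C6-N7 drops from a triple to a double bond. The formal charges on N1 and N8 are absent from the product. C5 is a stereocentre on the product side, with hydrogen, the methyl group, N1 and C6 around it.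

Both levels are run on one set of geometries, from B3LYP-D3(BJ)/def2-SVP; each reaction energy is taken between the separate, relaxed molecules of the two sides; the comparison is of electronic energies in the gas phase. At B3LYP-D3(BJ)/def2-SVP this step's reaction energy is -23.3 kcal/mol; at B3LYP-D3(BJ)/def2-TZVP it is -19.3 kcal/mol; that is a shift of +4.0 kcal/mol. Within the class, over 63 counted steps, the median shift is +4.6 kcal/mol and eight of ten fall between +3.6 kcal/mol and +6.5 kcal/mol; this step, one of those counted, lies inside that span. As to a further step of the class, add 4.6 kcal/mol to its reaction energy at B3LYP-D3(BJ)/def2-SVP to estimate the one at B3LYP-D3(BJ)/def2-TZVP, usually to within 1.9 kcal/mol, as far as that span reaches from the median; it is the shift's spread that the margin measures: how near either level comes to the true value is another matter. On this step: -23.3 kcal/mol plus 4.6 kcal/mol gives -18.7 kcal/mol; the calculation at B3LYP-D3(BJ)/def2-TZVP has -19.3 kcal/mol, a gap of 0.6 kcal/mol, inside the margin.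

How often such an estimate holds was counted on some computed cases of the class; for further cases it may hold less often.

B3LYP-D3(BJ)/def2-TZVP puts this step's reaction energy too high: on the same geometries ωB97M-V/def2-TZVP gives -27.1 kcal/mol.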